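One bond has to be made in `c1coc([C:4]#[N+:5][CH-:9][C:2](C2CC2)=[O:8])c1>>c1coc(-[c:4]2[o:8][c:2](C3CC3)[cH:9][n:5]2)c1`, and that is C4-O8; the drawing shows no bond breaking outright. The rest of the skeleton rearranges around it: C2-O8 drops to a single bond, C9-C2 rises to a double bond, and C4-N5, drawn triple on the left, is drawn double on the right. The left side carries a plus charge on N5 and a minus charge on C9, while the right side carries no formal charge. The furan ring stays on C4 and the cyclopropyl group stays on C2. The product has a five-membered ring.

As drawn, from left to right, this step is a ring closure of a C-acyl nitrile ylide to an oxazole.

When I plan a reaction I reach for one number that tells me how hard a step is, yet a calculation can hand me several for one and the same saddle point, all of them correct. How high is the barrier here? What becomes of that figure when the kind of energy changes? And what becomes of it when the same structures go to another level of theory?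

The setting, unless another is named: electronic energy, ωB97M-V/def2-TZVP//B3LYP-D3(BJ)/def2-SVP, the gas phase, with a barrier measured from the reactant at its lowest located minimum.

Read that way, the calculation gives the step a 1.4 kcal/mol barrier at ωB97M-V/def2-TZVP//B3LYP-D3(BJ)/def2-SVP in the gas phase, in electronic energy, above the reactant at its lowest located minimum.

Now for the kinds of energy, one at a time, beginning from that bare electronic figure. Zero-point energy comes first, and with it the step shows a 1.3 kcal/mol barrier at ωB97M-V/def2-TZVP//B3LYP-D3(BJ)/def2-SVP in the gas phase, in electronic energy with zero-point energy, above the reactant at its lowest located minimum. Seen as a shift, the barrier, counted from the reactant at its lowest located minimum, moves by 0.1 kcal/mol when electronic energy with zero-point energy takes the place of electronic energy at B3LYP-D3(BJ)/def2-SVP in the gas phase: the two values count as about the same. Enthalpy is the next stop, with a 0.7 kcal/mol barrier at ωB97M-V/def2-TZVP//B3LYP-D3(BJ)/def2-SVP in the gas phase, in enthalpy, above the reactant at its lowest located minimum. As a shift, the barrier, counted from the reactant at its lowest located minimum, moves by 0.7 kcal/mol when enthalpy takes the place of electronic energy at B3LYP-D3(BJ)/def2-SVP in the gas phase: the two values count as about the same.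

The next figure is the one a rate answers to: the gap between the saddle point and the reactant once the heat and disorder of the molecules at a given temperature are counted in.

For this step the calculation arrives at a 2.5 kcal/mol barrier at ωB97M-V/def2-TZVP//B3LYP-D3(BJ)/def2-SVP in the gas phase, in free energy (harmonic, 1 atm), above the reactant at its lowest located minimum. As a shift, the barrier, counted from the reactant at its lowest located minimum, rises by 1.1 kcal/mol when free energy (harmonic, 1 atm) takes the place of electronic energy at B3LYP-D3(BJ)/def2-SVP in the gas phase. Handling the low modes another way brings a 2.0 kcal/mol barrier at ωB97M-V/def2-TZVP//B3LYP-D3(BJ)/def2-SVP in the gas phase, in free energy (low modes after Grimme, 1 atm), above the reactant at its lowest located minimum. The matching shift is this: the barrier, counted from the reactant at its lowest located minimum, moves by 0.6 kcal/mol when free energy (low modes after Grimme, 1 atm) takes the place of electronic energy at B3LYP-D3(BJ)/def2-SVP in the gas phase: the two values count as about the same. The standard state is the last thing to change on this list. With it, the harmonic treatment shows a 2.5 kcal/mol barrier at ωB97M-V/def2-TZVP//B3LYP-D3(BJ)/def2-SVP in the gas phase, in free energy (harmonic, 1 M), above the reactant at its lowest located minimum, and the low-mode treatment shows a 2.0 kcal/mol barrier at ωB97M-V/def2-TZVP//B3LYP-D3(BJ)/def2-SVP in the gas phase, in free energy (low modes after Grimme, 1 M), above the reactant at its lowest located minimum.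

Now I keep the structures and change the level of theory. Level after level on the same structures (the saddle point and the minima on both sides, from B3LYP-D3(BJ)/def2-SVP), the barrier in electronic energy above the reactant at its lowest located minimum in the gas phase reads 2.3 kcal/mol at B3LYP-D3(BJ)/def2-SVP, 3.8 kcal/mol at M06-2X/6-311+G(d,p), 2.3 kcal/mol at PBE0-D3(BJ)/def2-SVP, 2.1 kcal/mol at PBE0-D3(BJ)/def2-TZVP and 1.4 kcal/mol at ωB97M-V/def2-TZVP.

Each of these can also be held against the level that built the geometry, one at a time. With B3LYP-D3(BJ)/def2-SVP as the reference, M06-2X/6-311+G(d,p)//B3LYP-D3(BJ)/def2-SVP gives a barrier, counted from the reactant at its lowest located minimum, that is 1.5 kcal/mol higher, in electronic energy in the gas phase. Next, from B3LYP-D3(BJ)/def2-SVP to PBE0-D3(BJ)/def2-SVP//B3LYP-D3(BJ)/def2-SVP the barrier, counted from the reactant at its lowest located minimum, moves by 0.0 kcal/mol: the two values count as about the same; both barriers are in electronic energy in the gas phase. Then, with B3LYP-D3(BJ)/def2-SVP as the reference, PBE0-D3(BJ)/def2-TZVP//B3LYP-D3(BJ)/def2-SVP moves the barrier, counted from the reactant at its lowest located minimum, by no more than 0.2 kcal/mol, in electronic energy in the gas phase: the two values count as about the same.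

Where does the step lead once the ring has closed?

The step has a reaction energy of -43.0 kcal/mol at ωB97M-V/def2-TZVP//B3LYP-D3(BJ)/def2-SVP in the gas phase, in electronic energy, between the minima at the two ends of the path.

The same step shows a reaction energy of -35.0 kcal/mol at B3LYP-D3(BJ)/def2-SVP in the gas phase, in electronic energy, between the minima at the two ends of the path.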